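`ClC[C:2](CCl)=[O+:5][O-:9].Fc1cccc(C[OH:1])c1`

Let me start with the atoms that react. C2 is the central carbon of the first partner. It carries two chloromethyl groups, so a chlorine stands on each of the two carbons next to C2. C2 is double-bonded to O5, and O5 carries a formal plus charge. O9 is attached to O5 and carries a formal minus charge. That gives me a chain of three atoms: C2, O5, O9. The second partner is an alcohol. O1 is its only oxygen. O1 carries H1 on one side and a methylene group on the other. That methylene group stands on a benzene ring, and the ring has a fluorine meta to it.

I write the step down: `ClC[C:2](CCl)=[O+:5][O-:9].Fc1cccc(C[OH:1])c1>>Fc1cccc(C[O:1][C:2](CCl)(CCl)[O:5][OH:9])c1`.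

The step drawn here, read from left to right, is an addition of the O-H bond of a single water or alcohol molecule across a carbonyl oxide, computed in the gas phase.

Now I count the changes. C2-O1 forms. O9-H1 forms. O1-H1 breaks. C2-O5 drops to a single bond. That makes two bonds that form and one that breaks. H1 moves from O1 to O9, and O1 lands on C2. On the right-hand side, C2 has four single bonds: to O1, to O5 and to the two chloromethyl carbons. O5 links C2 to O9, and O9 carries the former H1. The formal charges are gone. The fluorine and both chlorines stay on their carbons. I am clear on the structures.

Next I fix the terms for the numbers. The level is B3LYP-D3(BJ)/def2-SVP in the gas phase, the energies are given in electronic energy and a barrier is counted from the complex of the two partners, unless something else is named. The bond orders are of Wiberg's kind, in the IAO basis.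

I go along the path now. Where does the transition state lie? In the calculation, the transition state comes at 33% of the stretch of the path in which the bonds change.

What do C2-O1, O9-H1 and O1-H1 look like at that point? The point at 33% of the stretch of the path in which the bonds change has an electronic energy at B3LYP-D3(BJ)/def2-SVP in the gas phase of 8.0 kcal/mol above the complex of the two partners, with 2.00 Å for C2-O1 (bond order 0.33), 1.43 Å for O9-H1 (0.29), 1.08 Å for O1-H1 (0.59).

How high is the barrier? The computed climb is an 8.0 kcal/mol barrier in electronic energy above the complex of the two partners at B3LYP-D3(BJ)/def2-SVP in the gas phase. Beside it stands an 8.2 kcal/mol barrier in electronic energy above the complex of the two partners at ωB97M-V/def2-TZVP//B3LYP-D3(BJ)/def2-SVP in the gas phase.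

How far have the three forming and breaking bonds come at the transition state? The three forming and breaking bonds have made 27% of their change in bond order at the transition state, on average: by that measure (under 40% early, over 60% late) it is early; where it lies on the way, in per cent of the stretch, is another measure.

The path has a single stage.

I take that and move on. Now I look at O1-H1 once more, with C2-O1 and O9-H1 beside it. The point at 99% of the stretch of the path in which the bonds change has an electronic energy at B3LYP-D3(BJ)/def2-SVP in the gas phase of 23.8 kcal/mol below the complex of the two partners, with 1.42 Å for C2-O1 (bond order 0.94), 0.98 Å for O9-H1 (0.80), 1.82 Å for O1-H1 (0.07).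

The path goes on beyond the point at 99% of that stretch: the energy there is still 8.4 kcal/mol above the minimum at the product end of the path. The step has a reaction energy of -32.2 kcal/mol in electronic energy between the minima at the two ends of the path at B3LYP-D3(BJ)/def2-SVP in the gas phase.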